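Where on its path does the saddle point of this step lie, and how does that stand among the steps of its class?

Let us begin at the reactant end of the path, before any bond has started to change, and read the reaction as drawn: `C[Se@@:7]([CH2:6][C:3]([N+](=O)[O-])=[CH2:8])=[O:2]>>C[Se:7][O:2][CH2:8][C:3]([N+](=O)[O-])=[CH2:6]`.

As drawn, from left to right, this step is a [2,3]-sigmatropic rearrangement of an allylic sulfoxide or selenoxide (the Mislow-Evans type).

Take the reactant atom by atom. Se7 is the selenium centre, and three groups sit on it: a methyl group, the oxygen O2 on a drawn double bond, and the methylene carbon C6. C6 is joined to C3. C3 bears a nitro group through its nitrogen, and a drawn double bond joins it to C8, a terminal methylene carbon. So the reactant holds a chain of three carbons, C6, C3 and C8, with selenium on one end carbon and the nitro group on the middle carbon. C8 carries two hydrogens and no other group, and C6 carries two hydrogens beside its selenium.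

Now go to the other end of the path and read the product the same way. O2 has two neighbours there, Se7 and C8. Se7 has two neighbours as well, O2 and its methyl group. The three carbons are still linked as a chain, C3 still bears the nitro group, and C6 is now the terminal methylene carbon.

Compare the two drawings bond by bond. C8-O2 forms, and this is the one new bond of the step. C6-Se7 breaks, and this is the one bond that is lost. Inside the carbon chain, C3-C6 rises to a double bond and C8-C3 drops to a single bond. Se7-O2 drops to a single bond, and O2 stays attached to Se7 on both sides of the arrow. The methyl group and the nitro group have no bond on this list: they come through the step as they went in, the nitro group on C3 and the methyl group on Se7.

At the saddle point the reacting atoms C8, O2, Se7, C6 and C3 form a ring of five atoms.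

Energies are electronic, at B3LYP-D3(BJ)/def2-SVP in the gas phase, counted from the minimum at the reactant end of the path; how far a bond has come means the share made of its change in Wiberg bond order between the path's two ends.

5.9 kcal/mol up to the saddle point, -16.6 kcal/mol from end to end of the path.

The saddle point in numbers: C8-O2 2.00 Å (bond order 0.40) and C6-Se7 2.31 Å (bond order 0.56).

On the mean the two forming and breaking bonds have come 34% of their way at the saddle point; the 96 steps of its class computed alike show a median of 45%, eight of ten between 39% and 49%: this step lies under the lower end of that span.

Halved at the median of their reaction energies, -10.2 kcal/mol, these steps show a median of 43% at the saddle points of the more downhill half and of 47% in the other half: in this class the bonds have come less far at the saddle points of the more downhill steps; this step is of the more downhill half.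

Taken class by class, 154 classes computed alike: the classes' saddle points lie at a median of 26% in the third with the most downhill median reaction energies (-108.0 kcal/mol to -35.0 kcal/mol), 39% in the middle third, 51% in the third at the uphill end (-10.0 kcal/mol to +38.3 kcal/mol); this step's class, at -10.2 kcal/mol, belongs to the middle third; for related steps textbooks know this direction, the more downhill the earlier the saddle point, as the Hammond postulate.

Within 6 points of the median of this step's class: there lie eight of ten or more of its steps, and so much a next step of the class has to allow for; less far the more downhill that next step is. At the more reliable ωB97M-V/def2-TZVP the median reaction energy for this step's class would be about -1 kcal/mol in place of -10.2 kcal/mol.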